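The reactant `C[C:7]1=[CH:4][C:2](O)(O)[C:9]1=O` is a four-membered ring. C2 is the saturated ring carbon and bears two hydroxyl groups. C9 is the carbonyl carbon. C7 carries the methyl group and is drawn with a double bond to C4, which holds the ring's only hydrogen. The labelled reaction is `C[C:7]1=[CH:4][C:2](O)(O)[C:9]1=O>>C[C:7](=[C:9]=O)[CH:4]=[C:2](O)O`. In the product `C[C:7](=[C:9]=O)[CH:4]=[C:2](O)O` the ring is open. C2-C9 breaks. C2-C4 rises to a double bond, C7-C4 drops to a single bond, and C9-C7 rises to a double bond, so that C9 ends with a double bond to C7 and a double bond to its oxygen. The four reacting atoms are the four ring atoms themselves.

From the structures alone, the forecaster reasoned that the opening would be a single continuous event. It expected the cleavage and the shift of the double bonds to proceed jointly, with no intermediate on the way. On the height of the barrier, the forecaster argued that an oxygen lone pair on a hydroxyl group turning outward at C2 could assist the cleavage. It thought that the second hydroxyl group would be forced to turn inward and would give no such help. The forecaster judged that the methyl group on C7 would matter mainly for the product. The forecaster assumed that opening the ring would release energy while the exchange of a carbonyl group for the cumulated unit would cost some, so that reactant and product should lie close in energy. It therefore expected a transition state about midway along the path.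

Two conventions are needed for following the path: barriers are counted from the minimum at the reactant end of the path; unless something else is named they are given in electronic energy, in the gas phase, at B3LYP-D3(BJ)/def2-SVP, and bond orders are Wiberg bond orders in the IAO basis.

The bond to watch throughout is the one between the carbon with the two hydroxyl groups and the carbonyl carbon. At the reactant end, 1% into the stretch of the path in which the bonds change, the electronic energy at B3LYP-D3(BJ)/def2-SVP in the gas phase stands at 5.9 kcal/mol above the minimum at the reactant end of the path; C2-C9 is 1.65 Å long (bond order 0.81). Where on the way to the open chain does the energy pass its maximum? According to the calculation, the transition state lies at 62% of the stretch of the path in which the bonds change. For the climb the calculation gives a barrier of 29.8 kcal/mol in electronic energy above the minimum at the reactant end of the path at B3LYP-D3(BJ)/def2-SVP in the gas phase. On the same geometries, the second functional gives a barrier of 35.7 kcal/mol in electronic energy above the minimum at the reactant end of the path at ωB97M-V/def2-TZVP//B3LYP-D3(BJ)/def2-SVP in the gas phase. On the height: the blind forecast of 24.0 kcal/mol for the barrier in electronic energy above the minimum at the reactant end of the path at B3LYP-D3(BJ)/def2-SVP in the gas phase came out 5.8 kcal/mol too low.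

What remains to inspect is the same pair of carbon atoms at the product end of the stretch. There, 99% into the stretch of the path in which the bonds change, the electronic energy at B3LYP-D3(BJ)/def2-SVP in the gas phase stands at 10.2 kcal/mol above the minimum at the reactant end of the path; C2-C9 is 2.54 Å long (bond order 0.07).

Two questions on the character of the path are left. On the location of the saddle point: the blind forecast that the transition state would be central holds: judged by how far the bond changes have come, the transition state is central. On the form of the profile: the forecast that the path would run in one stage holds: the path has a single stage.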